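A: We start at the reactant end of the path, with `C[S@](=O)SCCc1ccccc1`. As drawn, the whole reaction is `C[S@:8](=[O:1])[S:5][CH2:4]Cc1ccccc1>>C[S:8][OH:1].c1ccc(C[CH:4]=[S:5])cc1`.

A: As drawn, from left to right, this step is a syn elimination of a thiosulfinate over five centres, giving a thiocarbonyl compound and a sulfenic acid.

B: Read me the reactant. What sits on each sulfur?

A: S8 carries a methyl group and O1, drawn with a double bond, and it is joined to S5. S5 is joined to C4, and C4 carries H4, a second hydrogen and the benzyl group.

B: And the right-hand side?

A: O1 now carries the former H4 and stays on S8, which keeps its methyl group: that is the sulfenic acid `CSO`. C4 and S5 stay joined, with the benzyl group on C4, in the thiocarbonyl compound `S=CCc1ccccc1`.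

B: Which bonds does that change?

A: H4-O1 forms, H4-C4 breaks and S5-S8 breaks. C4-S5 rises to a double bond and S8-O1 drops to a single bond. H4, C4, S5, S8 and O1 are the reacting atoms, and at the transition state they form a ring of five atoms.

B: What do the energies and bond orders from here on refer to?

A: Barriers are counted from the minimum at the reactant end of the path; unless something else is named they are given in electronic energy, in the gas phase, at B3LYP-D3(BJ)/def2-SVP. Further, by bond order is meant the Wiberg bond order in the IAO basis.

B: Where do H4-O1, H4-C4 and S5-S8 stand near the reactant end?

A: At 1% of the stretch of the path in which the bonds change the electronic energy at B3LYP-D3(BJ)/def2-SVP in the gas phase is 3.6 kcal/mol above the minimum at the reactant end of the path, with H4-O1 at 1.91 Å (bond order 0.06), H4-C4 at 1.11 Å (0.88), S5-S8 at 2.33 Å (0.69).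

B: Where does the transition state lie?

A: The transition state lies at 52% of the stretch of the path in which the bonds change.

B: How far have the bond changes come there?

A: Judged by how far the bond changes have come at the transition state, 55% on average (under 40% early, over 60% late), the transition state is central; the per cent of the stretch says where it lies on the way, which is another measure.

B: How high does it stand?

A: The calculation gives a barrier in electronic energy above the minimum at the reactant end of the path at B3LYP-D3(BJ)/def2-SVP in the gas phase that comes to 17.9 kcal/mol. Beside it stands a barrier in electronic energy above the minimum at the reactant end of the path at ωB97M-V/def2-TZVP//B3LYP-D3(BJ)/def2-SVP in the gas phase that comes to 29.6 kcal/mol.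

B: Now H4 again, and S5-S8. Where do they stand at the transition state?

A: At 52% of the stretch of the path in which the bonds change the electronic energy at B3LYP-D3(BJ)/def2-SVP in the gas phase is 17.9 kcal/mol above the minimum at the reactant end of the path, with H4-O1 at 1.21 Å (bond order 0.47), H4-C4 at 1.39 Å (0.42), S5-S8 at 2.60 Å (0.40). The point at 52% of that stretch is not the path's end: its energy stands 8.3 kcal/mol above the minimum at the product end of the path. The step comes out with a 9.6 kcal/mol reaction energy in electronic energy between the minima at the two ends of the path at B3LYP-D3(BJ)/def2-SVP in the gas phase.

B: Do H4-C4 and H4-O1 change together or one after the other?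

A: Along the path H4-C4 and H4-O1 change together.

B: And at the transition state, which of those two has come further?

A: At the transition state, H4-C4 and H4-O1 are about equally far along. Oxidised sulfur needs a larger basis than def2-SVP. With the geometries unchanged, a better level, ωB97M-V/def2-TZVP, gives this step a reaction energy of +19.3 kcal/mol.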